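Begin with what the forecaster had in front of it: the drawn structures, the bonds that change, the level, the medium and the question asked. What it lacked was any number from the calculation. Put yourself in that position for a moment, and look at the drawing alone.

Read the step as drawn: `COC[n:1]1[n:8][n:5][c:4](-c2ccccc2)[n:6]1>>COC[N-:1][N+:6]#[C:4]c1ccccc1.[N:8]#[N:5]`. As drawn, from left to right, this step is a loss of dinitrogen from a 2,5-disubstituted tetrazole to a nitrile imine. The ring has five atoms: N1, N8, N5, C4 and N6. N1 carries the methoxymethyl group, and C4 carries the phenyl group. C4-N5 and N1-N8 break, so N8 and N5 leave as dinitrogen. N1, N6 and C4 remain as an open chain, drawn with a negative charge on N1 and a positive charge on N6.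

What can you make of that with no numbers? The forecaster judged that neither group would lower the barrier strongly. It reasoned that the ring would lose its stabilization and that an energy-rich dipole would form. The forecaster concluded that the step would be uphill. Such a step should have a late transition state with the ring strongly opened. What about the two breaking bonds? The forecaster mistook C4-N5 for the weaker bond, though a nitrogen-nitrogen bond such as N1-N8 is normally weaker, and reasoned that C4-N5 would lengthen more. It reasoned that N1-N8 would lengthen less. It guessed a value for the barrier and for each of the two lengths.

Now turn to the calculation, and begin with the geometry of the ring. Take the carbon-nitrogen bond. The calculation has C4-N5 at 1.37 Å at the reactant end of the path and C4-N5 at 1.83 Å at the transition state. The forecast of 2.15 Å for C4-N5 was 0.32 Å too long. Next comes the nitrogen-nitrogen bond. The optimised structures give N1-N8 at 1.33 Å at the reactant end of the path and N1-N8 at 2.15 Å at the transition state. The forecast of 1.85 Å for N1-N8 was 0.30 Å too short.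

Which motion carries the molecule across the saddle point? The transition state has a single imaginary frequency of 406i cm-1. C4-N5 makes up 80% of the stretching of the two breaking bonds in the imaginary mode, and N1-N8 makes up 20% of the stretching of the two breaking bonds in the imaginary mode.

Lengths are one measure, and bond orders are another. Charges are IAO charges and bond orders are Wiberg bond orders in the IAO basis, at B3LYP-D3(BJ)/def2-SVP. What do the two breaking bonds look like at the saddle point? The bond order of C4-N5 at the transition state, 0.50, is larger than that of N1-N8, 0.33. The same structure has a bond order of 1.89 for C4-N6 at the transition state and a bond order of 2.52 for N8-N5. How far have the breaking bonds come? C4-N5 stands at 62% of its change in bond order, and N1-N8 stands at 74% of its change in bond order. The two breaking bonds have made 68% of their change in bond order on average. The blind forecast that the transition state would be late holds: the transition state is late. Along the path the bonds change in one stage.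

What about charge? You can compare the two ends of the comparison atom by atom. The computed structures place a charge of 0.12 e on N1 at the reactant end of the path and a charge of -0.21 e on N1 at the transition state. C4 goes with a charge of 0.17 e on C4 at the reactant end of the path and a charge of 0.11 e on C4 at the transition state.

Now for the energies. Energies are given in free energy (harmonic, 1 M) at ωB97M-V/def2-TZVP//B3LYP-D3(BJ)/def2-SVP in the gas phase, unless something else is named, and a barrier is counted from the minimum at the reactant end of the path. What does the whole step cost? The calculation gives a reaction energy of 14.3 kcal/mol in free energy (harmonic, 1 M) between the minima at the two ends of the path at ωB97M-V/def2-TZVP//B3LYP-D3(BJ)/def2-SVP in the gas phase. What does a surrounding medium do to the climb? Going from the gas phase to the SMD (solvation model based on density) continuum model of toluene at B3LYP-D3(BJ)/def2-SVP, in electronic energy, raises the barrier, counted from the reactant at its lowest located minimum, by 2.4 kcal/mol, and going from the gas phase to the SMD (solvation model based on density) continuum model of acetonitrile at B3LYP-D3(BJ)/def2-SVP, in electronic energy, raises the barrier, counted from the reactant at its lowest located minimum, by 3.8 kcal/mol.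

The remaining question is how high the climb is. The barrier in free energy (harmonic, 1 M) above the minimum at the reactant end of the path in the gas phase, always with the saddle point and the minima on both sides as optimised at B3LYP-D3(BJ)/def2-SVP, comes to 36.9 kcal/mol at B3LYP-D3(BJ)/def2-SVP, 42.8 kcal/mol at M06-2X/6-311+G(d,p), 45.8 kcal/mol at PBE0-D3(BJ)/def2-SVP, 44.9 kcal/mol at ωB97X-D/def2-TZVP and 44.5 kcal/mol at ωB97M-V/def2-TZVP. The blind forecast of 39.0 kcal/mol for the barrier in free energy (harmonic, 1 M) above the minimum at the reactant end of the path at ωB97M-V/def2-TZVP//B3LYP-D3(BJ)/def2-SVP in the gas phase was 5.5 kcal/mol too low.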